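In the reaction as drawn, `[CH:1]#[N+:8][NH-:4].CC(C)C[CH:2]=[CH2:6]>>CC(C)C[C@H:2]1[CH:1]=[N:8][NH:4][CH2:6]1`, C2 bears an isobutyl group, C6 is a methylene end, and C1 and N4 each bear one hydrogen. The step drawn here, read from left to right, is a 1,3-dipolar cycloaddition of a nitrile imine to an alkene. The nitrile imine `[CH:1]#[N+:8][NH-:4]` is a three-atom chain with a triple bond C1-N8, a positive formal charge on N8 and a negative formal charge on N4. The alkene `[CH2:6]=[CH:2]CC(C)C` has its double bond between C2 and C6, at the end of a branched chain. The product `CC(C)C[C@H:2]1[CH:1]=[N:8][NH:4][CH2:6]1` is a five-membered ring of C1, C2, C6, N4 and N8, uncharged as drawn. The new bonds are C1-C2, which joins the nitrile imine carbon to the substituted alkene carbon, and N4-C6, which joins the terminal nitrogen to the methylene end. C2-C6 drops to a single bond, and C1-N8 is drawn as a double bond in the product. C2 is a stereocentre in the product, bearing hydrogen, the isobutyl group, C1 and C6. All energies are electronic energies in the gas phase; by reaction energy is meant the difference between the separate, relaxed molecules of the two sides; the two levels differ in how the energy is computed, not in the structures: the geometries are those of B3LYP-D3(BJ)/def2-SVP. From B3LYP/def2-SVP to B3LYP-D3(BJ)/def2-SVP this step's reaction energy goes from -56.4 kcal/mol to -61.8 kcal/mol: a shift of -5.4 kcal/mol. In this class, with 323 steps counted, the same change of level shifts the reaction energy by -7.1 kcal/mol in the median, by -9.2 kcal/mol to -5.6 kcal/mol in eight of ten; this step, one of those counted, lies over that span. On a further step of the class, the estimate of the reaction energy at B3LYP-D3(BJ)/def2-SVP is the value at B3LYP/def2-SVP less 7.1 kcal/mol, allowing 2.1 kcal/mol, as far as that span reaches from the median; the margin tells how well the one level can stand in for the other in this class, not how accurate either is. Applied to this step, the rule turns -56.4 kcal/mol into -63.5 kcal/mol (less 7.1 kcal/mol), where B3LYP-D3(BJ)/def2-SVP gives -61.8 kcal/mol, 1.7 kcal/mol away, inside the margin; a step beyond the span's end nearer the median can still lie inside the margin, which is the span's longer side.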